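`N#C[C@H:3]([CH2:8]C(F)(F)F)[O:1][CH:2]=[O:4]>>N#C/[CH:3]=[CH:8]/C(F)(F)F.[O:1]=[CH:2][OH:4]`

`C[CH2:8][C@@H:3](C#N)[O:1][CH:2]=[O:4]>>C/[CH:8]=[CH:3]/C#N.[O:1]=[CH:2][OH:4]`

As drawn, from left to right, either reaction is an ester pyrolysis (syn elimination of an acid from a carboxylic or carbonic ester).

One swap separates the two: the trifluoromethyl member has a trifluoromethyl group on C8, and the methyl member has a methyl group there. The rest of the drawing is shared. Each molecule is a formate ester: C3 carries a cyano group and one hydrogen and is tied through O1 to the formyl carbon C2, which holds the carbonyl oxygen O4. C8 is the neighbouring carbon, a methylene in both members, joined to C3 and bearing H8.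

Bond changes, the same for both members: H8-O4 forms, H8-C8 breaks, C3-O1 breaks. C8-C3 rises to a double bond, O1-C2 rises to a double bond, and C2-O4 drops to a single bond. Going round, H8, C8, C3, O1, C2 and O4 make a ring of six atoms at the transition state. So the changed group sits directly on a reacting atom, while its own bonds stay as drawn. Products: formic acid, with O1 as its carbonyl oxygen and the former H8 on O4, plus an alkene with the C3-C8 double bond, the cyano group on C3 and the varied group on C8, trans as drawn.

The barriers are given in electronic energy, all of them at B3LYP-D3(BJ)/def2-SVP; both members' barriers are counted from the reactant at its lowest located minimum; one set of geometries, from the gas phase, serves both media; gaps of 1.0 kcal/mol or less are left uncalled.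

For the trifluoromethyl member the barrier in the gas phase is 45.6 kcal/mol, for the methyl member it is 48.2 kcal/mol: the trifluoromethyl member has the lower barrier, by 2.6 kcal/mol.

The trifluoromethyl member's barrier stands at 46.8 kcal/mol and the methyl member's at 48.0 kcal/mol in a conductor-like polarizable continuum model of acetonitrile; between the two lies a gap of 1.2 kcal/mol, the trifluoromethyl member being the lower.

Going from the gas phase to the conductor-like model of acetonitrile, the barrier of the trifluoromethyl member moves by +1.2 kcal/mol, that of the methyl member by -0.2 kcal/mol; the methyl member's barrier less the trifluoromethyl member's makes a gap of +2.6 kcal/mol before the change and of +1.2 kcal/mol after, a move of 1.4 kcal/mol.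

Across 195 counted pairs of 216 reactions in this class, the median size of a barrier's move is 0.6 kcal/mol, that of a gap's move 0.6 kcal/mol; 1.4 kcal/mol or less is the move of eight gaps in ten; 136 of the pairs have a gap that is called in the gas phase: in the conductor-like model of acetonitrile the order is kept in 129 of these, turned round in none and too close to call in 7; this pair is one of those counted.

With a further pair of the class in view, the gap in the gas phase stands for the gap in the conductor-like model of acetonitrile, give or take 1.4 kcal/mol in eight cases of ten; a barrier by itself moves by 0.6 kcal/mol in the median, no further than a gap (0.6 kcal/mol); none of these numbers says how accurate the continuum model is.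

Here the gap moves by 1.4 kcal/mol, which is within the allowance of 1.4 kcal/mol; the pair's order holds: the trifluoromethyl member has the lower barrier in the gas phase and in the conductor-like model of acetonitrile.

How often such an estimate holds was counted on some computed cases of the class; for further cases it may hold less often.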